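`C[N+:9](=[CH2:2])[N-:3]C(=O)C(F)(F)F.Cl[C:4]#[CH:6]`

Two new bonds have to be made, C2-C6 and N3-C4, and none is broken outright. C2-N9, drawn double in `[CH2:2]=[N+:9](C)[N-:3]C(=O)C(F)(F)F`, drops to a single bond, and C6-C4, the triple bond of `[CH:6]#[C:4]Cl`, ends as a double bond. In the first partner, C2 is the methylene end, N9 carries the methyl group and a formal positive charge, and N3 carries the formal negative charge and the trifluoroacetyl group. In the second, C4 bears the chlorine and C6 the hydrogen. The methylene end therefore joins the hydrogen-bearing carbon, and N3 joins the chlorine-bearing carbon. The formal charges are gone in the product `CN1CC=C(Cl)N1C(=O)C(F)(F)F`, which holds a ring of five atoms. The step drawn here, read from left to right, is a 1,3-dipolar cycloaddition of an azomethine imine to an alkyne.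

How high is the barrier of this step? And what does that one word mean: does the number stay put from one kind of energy to the next, and from one level of theory to another, with the saddle point left where it is?

Unless something else is named, an energy here is an electronic energy at ωB97M-V/def2-TZVP on geometries from B3LYP-D3(BJ)/def2-SVP in the gas phase, and a barrier is counted from the separated molecules. On that footing the calculation finds a barrier in electronic energy above the separated molecules at ωB97M-V/def2-TZVP//B3LYP-D3(BJ)/def2-SVP in the gas phase that comes to 12.7 kcal/mol. This figure compares the saddle point and the two molecules by their electronic energies alone. The vibrations enter next, and the step then has a barrier in electronic energy with zero-point energy above the separated molecules at ωB97M-V/def2-TZVP//B3LYP-D3(BJ)/def2-SVP in the gas phase that comes to 13.3 kcal/mol. The enthalpy of activation is the enthalpy of the saddle point minus the enthalpies of the separated molecules. For this saddle point the calculation yields a barrier in enthalpy above the separated molecules at ωB97M-V/def2-TZVP//B3LYP-D3(BJ)/def2-SVP in the gas phase that comes to 12.8 kcal/mol. Free energy is the next kind, and here the same structures give a barrier in free energy (harmonic, 1 atm) above the separated molecules at ωB97M-V/def2-TZVP//B3LYP-D3(BJ)/def2-SVP in the gas phase that comes to 25.0 kcal/mol. The treatment of the low modes is a further choice, and it leads to a barrier in free energy (low modes after Grimme, 1 atm) above the separated molecules at ωB97M-V/def2-TZVP//B3LYP-D3(BJ)/def2-SVP in the gas phase that comes to 25.2 kcal/mol. The standard state closes this series. With the harmonic treatment the step now shows a barrier in free energy (harmonic, 1 M) above the separated molecules at ωB97M-V/def2-TZVP//B3LYP-D3(BJ)/def2-SVP in the gas phase that comes to 23.1 kcal/mol, and with the low modes treated separately it shows a barrier in free energy (low modes after Grimme, 1 M) above the separated molecules at ωB97M-V/def2-TZVP//B3LYP-D3(BJ)/def2-SVP in the gas phase that comes to 23.3 kcal/mol.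

The remaining question holds the structures fixed and replaces only the method behind the electronic energy. Keeping the structures of the saddle point and of the minima on both sides as B3LYP-D3(BJ)/def2-SVP gave them, the barrier in electronic energy above the separated molecules in the gas phase is 7.5 kcal/mol at B3LYP-D3(BJ)/def2-SVP, 6.1 kcal/mol at B3LYP-D3(BJ)/6-31G(d), 10.0 kcal/mol at M06-2X/6-31G(d) and 12.7 kcal/mol at ωB97M-V/def2-TZVP. Two shifts are counted against the level of the geometries. Going from B3LYP-D3(BJ)/def2-SVP to B3LYP-D3(BJ)/6-31G(d)//B3LYP-D3(BJ)/def2-SVP, in electronic energy in the gas phase, lowers the barrier, counted from the separated molecules, by 1.4 kcal/mol. Going from B3LYP-D3(BJ)/def2-SVP to M06-2X/6-31G(d)//B3LYP-D3(BJ)/def2-SVP, in electronic energy in the gas phase, raises the barrier, counted from the separated molecules, by 2.5 kcal/mol.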